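The forecaster thought of a reactive dipole the moment it saw this reaction: `O=C1CC[N+:6](=[CH2:4])[N-:7]1.Clc1ccc(C[C:1]#[CH:2])cc1>>O=C1CC[N:6]2[CH2:4][C:1](Cc3ccc(Cl)cc3)=[CH:2][N:7]12`. The step drawn here, read from left to right, is a 1,3-dipolar cycloaddition of an azomethine imine to an alkyne. Partner A is `[CH2:4]=[N+:6]1CCC(=O)[N-:7]1`, which bears C4, N6 and N7, and partner B is `[CH:2]#[C:1]Cc1ccc(Cl)cc1`, which bears C1 and C2.

Read the drawing with me. In partner A, C4 is a methylene carbon double-bonded to N6. N6 carries the formal positive charge and N7 the formal negative charge. N7 is also bonded to the carbonyl carbon of a five-membered ring. In partner B, C2 is the terminal alkyne carbon with its hydrogen, and C1 bears a benzyl group with a chlorine on its ring. Two bonds form, C4-C1 and N7-C2. C4-N6 drops to a single bond and C1-C2 drops to a double bond. In the product, a second five-membered ring shares a bond with the first.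

With only that drawing in hand, what would you reason about the height of the barrier? The forecaster reasoned that the dipole should be rather reactive and that an alkyne should be a somewhat slow partner. The benzyl group on C1 should neither strongly lower nor raise the barrier. From these points the forecaster inferred a figure for the climb above the complex.

What about the new contacts at the saddle point? The forecaster argued that C4-C1 should form further ahead, on the probably mistaken premise that it joins the most nucleophilic and electrophilic partners: the nucleophilic end of the dipole is N7, and that of such an alkyne is usually the terminal carbon, C2. It reasoned that N7-C2 should lag because the neighbouring carbonyl group would stabilise the lone pair on N7. It also thought that the terminal carbon would be less polarized. N7-C2 was thought to be noticeably longer than C4-C1 at the saddle point. The forecaster concluded that the transition state should lie early, with both forming bonds still long and the alkyne only slightly bent.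

Now leave the drawing and open the calculation. You need one convention for the energies: unless something else is named, an energy here is an electronic energy at ωB97M-V/def2-TZVP on geometries from B3LYP-D3(BJ)/def2-SVP in the gas phase and a barrier is counted from the complex of the two partners. How high is the climb? The calculation gives a barrier of 18.3 kcal/mol at ωB97M-V/def2-TZVP//B3LYP-D3(BJ)/def2-SVP in the gas phase, in electronic energy, above the complex of the two partners. The blind forecast of 16.5 kcal/mol for the barrier in electronic energy above the complex of the two partners at ωB97M-V/def2-TZVP//B3LYP-D3(BJ)/def2-SVP in the gas phase was 1.8 kcal/mol too low, which counts as a hit.

How does the path run from there? The path has a single stage. Taken from end to end, it carries a reaction energy of -50.6 kcal/mol at ωB97M-V/def2-TZVP//B3LYP-D3(BJ)/def2-SVP in the gas phase, in electronic energy, between the minima at the two ends of the path.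

Now stop at the saddle point and take the carbon-carbon contact. The optimised structure has C4-C1 measuring 2.19 Å at the transition state, alongside C4-C1 measuring 1.52 Å at the product end of the path. The blind forecast of 2.20 Å for C4-C1 at the transition state was 0.01 Å too long, which counts as a hit.

And the nitrogen-carbon contact? Here you find N7-C2 measuring 2.22 Å, alongside N7-C2 measuring 1.39 Å at the product end of the path. The blind forecast of 2.52 Å for N7-C2 at the transition state was 0.30 Å too long.

How far have the bonds come, and has charge moved? You need one more definition for that: by bond order is meant the Wiberg bond order in the IAO basis, by charge the IAO charge, at B3LYP-D3(BJ)/def2-SVP. Look at the partners: partner A has given up 0.03 e of charge at the transition state, and partner B has taken up 0.03 e of charge at the transition state. The new bonds show a bond order of 0.34 for C4-C1 at the transition state and a bond order of 0.28 for N7-C2. The old multiple bonds carry a bond order of 1.40 for C4-N6 and a bond order of 2.49 for C1-C2. Expressed as progress, C4-C1 stands at 33% of its change in bond order, and N7-C2 stands at 26% of its change in bond order. The two forming bonds have made 30% of their change in bond order on average.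

Where, then, does the saddle point stand on the path? The blind forecast that the transition state would be early holds: the saddle point is early.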